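`F/[C:8]([CH:9]=[CH2:5])=[CH:2]\COC/[CH:3]=[CH:7]/Cl`

Which bonds change first when this chain reacts, and how high is the barrier?

Start with the groups on the reacting atoms. C8 carries the fluorine and stands between C9 and C2. C7 carries the chlorine and is joined to C3. C5 is a bare methylene end, joined to C9. C2 and C3 each hold a methylene group, and those two methylene groups are linked through one oxygen atom. The step as drawn is `F/[C:8]([CH:9]=[CH2:5])=[CH:2]\COC/[CH:3]=[CH:7]/Cl>>F[C:8]1=[CH:9][CH2:5][C@H:7](Cl)[C@H:3]2COC[C@H:2]12`.

The step drawn here, read from left to right, is an intramolecular Diels-Alder reaction.

Two bonds form, C5-C7 and C2-C3. C9-C8 rises to a double bond. C5-C9 drops to a single bond, and so do C8-C2 and C7-C3. The drawn product holds a six-membered ring fused to a five-membered ring that contains the oxygen.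

What could one say from the drawing alone? The forecaster reasoned that neither the diene nor the chlorinated alkene was strongly activated. The forecaster argued that the tether would give the main help, and that it would have to span the diene awkwardly on this trans path. That awkward span should push the barrier somewhat above that of a relaxed case. The tether was expected to pull C2 and C3 close, and the chlorine on C7 should make the other bond trail. C2-C3 should therefore change ahead of C5-C7. Both bonds should close through a single saddle point, and that saddle point should lie in a central position.

Now let us walk along the path. For the numbers, the setting, unless another is named: electronic energy, B3LYP-D3(BJ)/def2-SVP, the gas phase, with a barrier measured from the minimum at the reactant end of the path. Charges are IAO charges and bond orders are Wiberg bond orders in the IAO basis.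

Watch C5-C7 and C2-C3: 25% into the stretch of the path in which the bonds change, the electronic energy at B3LYP-D3(BJ)/def2-SVP in the gas phase stands at 20.0 kcal/mol above the minimum at the reactant end of the path; C5-C7 is 2.53 Å long (bond order 0.15), C2-C3 is 2.35 Å long (0.17).

Where does the transition state lie? The transition state is reached at 43% of the stretch of the path in which the bonds change. The blind forecast that the transition state would be central does not hold: judged by how far the bond changes have come at the transition state, 35% on average (under 40% early, over 60% late), the transition state is early; the per cent of the stretch says where it lies on the way, which is another measure.

How high is that saddle point? The calculation gives a barrier of 27.4 kcal/mol in electronic energy above the minimum at the reactant end of the path at ωB97M-V/def2-TZVP//B3LYP-D3(BJ)/def2-SVP in the gas phase. On the path itself the climb comes out as a barrier of 23.2 kcal/mol in electronic energy above the minimum at the reactant end of the path at B3LYP-D3(BJ)/def2-SVP in the gas phase. The blind forecast of 24.0 kcal/mol for the barrier in electronic energy above the minimum at the reactant end of the path at B3LYP-D3(BJ)/def2-SVP in the gas phase turned out 0.8 kcal/mol too high, which counts as a hit.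

Do the two bonds change together or one after the other? The blind forecast that C2-C3 would change before C5-C7 along the path does not hold: along the path C2-C3 and C5-C7 change together. C5-C7 has made half of its change by 54% of the stretch of the path in which the bonds change, and C2-C3 has made half of its change by 52% of that stretch.

On the shape of the path, the blind forecast that the path would run in one stage holds: the path runs in one stage.

Now look again at C5-C7 and C2-C3: 73% into the stretch of the path in which the bonds change, the electronic energy at B3LYP-D3(BJ)/def2-SVP in the gas phase stands at 7.4 kcal/mol above the minimum at the reactant end of the path; C5-C7 is 1.99 Å long (bond order 0.77), C2-C3 is 1.88 Å long (0.75).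

From the point at 73% of that stretch the energy has 45.3 kcal/mol yet to fall to the minimum at the product end of the path. The step as a whole has a reaction energy that comes to -37.9 kcal/mol in electronic energy between the minima at the two ends of the path at B3LYP-D3(BJ)/def2-SVP in the gas phase.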